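Let us start at the board with `CC(C)(C)[C@@H:1]1[CH2:9][C:7](=O)[O:3]1`, a lactone whose ring is four-membered. That ring holds one oxygen and three carbons. C1 bears the tert-butyl group and one hydrogen, and it is bonded to the ring oxygen O3 and to the methylene carbon C9. C7 is the carbonyl carbon, bonded to C9 and to O3, with its second oxygen outside the ring. Only hydrogens sit on C9.

On the right of the arrow we write `[CH2:9]=[CH:1]C(C)(C)C` and `O=[C:7]=[O:3]`. That tells us what has to change. C1-O3 breaks and C9-C7 breaks, while C9-C1 rises to a double bond and O3-C7 rises to a double bond.

How high is this step, and how much energy does it release? The forecaster reasoned that the tert-butyl group should ease the barrier by supporting positive character at C1 as C1-O3 lengthens. The forecaster thought that the bare methylene C9 would offer no such help. The forecaster reasoned that opening the four-membered ring and forming the strong double bonds of carbon dioxide would outweigh the two single bonds lost. It concluded that the step should run clearly downhill.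

We need one convention at this point: energies are given in electronic energy at ωB97M-V/def2-TZVP//B3LYP-D3(BJ)/def2-SVP in the gas phase, unless something else is named, and a barrier is counted from the reactant at its lowest located minimum. Counting up to the saddle point, we come to a barrier in electronic energy above the reactant at its lowest located minimum at ωB97M-V/def2-TZVP//B3LYP-D3(BJ)/def2-SVP in the gas phase that comes to 40.8 kcal/mol. As for the climb, the blind forecast of 43.0 kcal/mol for the barrier in electronic energy above the reactant at its lowest located minimum at ωB97M-V/def2-TZVP//B3LYP-D3(BJ)/def2-SVP in the gas phase came out 2.2 kcal/mol too high. Across the whole reaction, the calculation has a -5.7 kcal/mol reaction energy in electronic energy between the separate, relaxed molecules of the two sides at ωB97M-V/def2-TZVP//B3LYP-D3(BJ)/def2-SVP in the gas phase. The blind forecast of -13.0 kcal/mol for the reaction energy in electronic energy between the separate, relaxed molecules of the two sides at ωB97M-V/def2-TZVP//B3LYP-D3(BJ)/def2-SVP in the gas phase came out 7.3 kcal/mol too low.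

Where does our count begin? We have one molecule on the left of the arrow, and the path offers a starting point of its own at its first end. From that end, the calculation arrives at a barrier in electronic energy above the minimum at the reactant end of the path at ωB97M-V/def2-TZVP//B3LYP-D3(BJ)/def2-SVP in the gas phase that comes to 40.8 kcal/mol.

Now we keep the geometries on the board and change the method. The barrier in electronic energy above the reactant at its lowest located minimum in the gas phase, always with the saddle point and the minima on both sides as optimised at B3LYP-D3(BJ)/def2-SVP, comes to 36.3 kcal/mol at B3LYP-D3(BJ)/def2-SVP, 33.1 kcal/mol at B3LYP-D3(BJ)/def2-TZVP, 44.2 kcal/mol at M06-2X/6-31G(d), 38.7 kcal/mol at PBE0-D3(BJ)/def2-TZVP and 40.8 kcal/mol at ωB97M-V/def2-TZVP. Taking those changes one at a time, in electronic energy in the gas phase, the change from B3LYP-D3(BJ)/def2-SVP to B3LYP-D3(BJ)/def2-TZVP//B3LYP-D3(BJ)/def2-SVP lowers the barrier, counted from the reactant at its lowest located minimum, by 3.2 kcal/mol. Next on the board, in electronic energy in the gas phase, the change from B3LYP-D3(BJ)/def2-SVP to PBE0-D3(BJ)/def2-TZVP//B3LYP-D3(BJ)/def2-SVP raises the barrier, counted from the reactant at its lowest located minimum, by 2.4 kcal/mol. The third change is this one: in electronic energy in the gas phase, the change from B3LYP-D3(BJ)/def2-SVP to M06-2X/6-31G(d)//B3LYP-D3(BJ)/def2-SVP raises the barrier, counted from the reactant at its lowest located minimum, by 7.9 kcal/mol.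

We finish by surrounding the molecule with a continuum. Going from the gas phase to a conductor-like polarizable continuum model of toluene at B3LYP-D3(BJ)/def2-SVP, in electronic energy, lowers the barrier, counted from the reactant at its lowest located minimum, by 1.5 kcal/mol. Staying with that medium and trying its second model, going from the gas phase to the SMD (solvation model based on density) continuum model of toluene at B3LYP-D3(BJ)/def2-SVP, in electronic energy, lowers the barrier, counted from the reactant at its lowest located minimum, by 1.1 kcal/mol. Moving to the other medium on our list, going from the gas phase to a conductor-like polarizable continuum model of acetonitrile at B3LYP-D3(BJ)/def2-SVP, in electronic energy, lowers the barrier, counted from the reactant at its lowest located minimum, by 2.9 kcal/mol. There, too, we try the second model, and going from the gas phase to the SMD (solvation model based on density) continuum model of acetonitrile at B3LYP-D3(BJ)/def2-SVP, in electronic energy, lowers the barrier, counted from the reactant at its lowest located minimum, by 2.5 kcal/mol.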